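`COC(=O)c1ccc([CH2:7][CH2:9][O:3][CH:4]=[O:6])cc1>>COC(=O)c1ccc([CH:7]=[CH2:9])cc1.[O:3]=[CH:4][OH:6]`

`N#CC[CH2:7][CH2:9][O:3][CH:4]=[O:6]>>N#CC[CH:7]=[CH2:9].[O:3]=[CH:4][OH:6]`

Taken from left to right as drawn, the one reaction is an ester pyrolysis (syn elimination of an acid from a carboxylic or carbonic ester) and so is the other.

Both reactions start from the same reacting unit: a formate ester in which O3 links the formyl carbon C4 to the methylene carbon C9, and C9 is bonded to C7, which carries H7. On the left-hand side of each reaction stands a single molecule, the ester. On the right-hand side stand two molecules: formic acid, common to both reactions, and an alkene that differs between them, with C7 and C9 as its double-bonded carbons. The bond changes are the same in the 4-(methoxycarbonyl)phenyl member and the cyanomethyl member. H7-C7 breaks and C9-O3 breaks, while H7-O6 forms. C7-C9 rises to a double bond. O3-C4 rises to a double bond and C4-O6 drops to a single bond, so O3 is the carbonyl oxygen of the acid and O6 its hydroxyl oxygen. The one group that is changed stands on C7, an atom whose bonds change, on both sides of each reaction. In the 4-(methoxycarbonyl)phenyl member a benzene ring is bonded to C7 through a ring carbon, and the methoxycarbonyl substituent occupies the para position of that ring. In the cyanomethyl member a methylene carbon is bonded to C7, and the cyano group stands on that methylene carbon, one carbon away from C7.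

Two reaction energies within 1.0 kcal/mol of each other are too close to call; otherwise the more negative one is named as the lower; only the kind of energy changes; level and medium stay B3LYP-D3(BJ)/def2-SVP and the gas phase; the four numbers rest on the structures optimised at B3LYP-D3(BJ)/def2-SVP, on which the harmonic frequencies are computed at the same level; both reaction energies are defined alike: the difference between the separate, relaxed molecules of the two sides, with the left-hand side subtracted; free energy is meant at 298.15 K, with each molecule as an ideal gas at 1 atm; one molecule ends as two in both reactions: translation and rotation are gained at the cost of vibration, a gain of entropy that the free energy counts and the electronic energy does not.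

For the reaction energy in electronic energy the calculation returns 17.5 kcal/mol for the 4-(methoxycarbonyl)phenyl member and 21.4 kcal/mol for the cyanomethyl member; the two differ by 3.9 kcal/mol, with the 4-(methoxycarbonyl)phenyl member the lower.

In free energy the 4-(methoxycarbonyl)phenyl member shows a reaction energy of 2.8 kcal/mol, the cyanomethyl member one of 6.5 kcal/mol: a difference of 3.7 kcal/mol, and the 4-(methoxycarbonyl)phenyl member lies lower.

On paper, the cyanomethyl member's reaction forwards and the 4-(methoxycarbonyl)phenyl member's backwards add up to an exchange, whose energy is the cyanomethyl member's reaction energy less the 4-(methoxycarbonyl)phenyl member's.

The 4-(methoxycarbonyl)phenyl member's reaction energy shifts by -14.7 kcal/mol between electronic energy and free energy; the cyanomethyl member's shifts by -14.9 kcal/mol; with its sign, the difference is +3.9 kcal/mol before and +3.7 kcal/mol after the change, 0.2 kcal/mol apart.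

The count for this class covers 156 pairs built from 168 reactions: this change of the kind of energy shifts a reaction energy by 14.8 kcal/mol and the difference within a pair by 0.5 kcal/mol, median sizes; in eight pairs out of ten the difference changes by at most 1.0 kcal/mol; 87 pairs can be ranked in electronic energy, and in free energy the ranking is unchanged in 72, reversed in none and lost, as too close, in 15; this pair is part of that count.

Given a further pair from this class, estimate the difference in free energy by the one in electronic energy; eight times out of ten the two lie within 1.0 kcal/mol; of the 87 ranked pairs the ranking survives in 72; for a single reaction energy the median shift is 14.8 kcal/mol, two times the difference's 0.5 kcal/mol or more; the 1.0 kcal/mol reflects how the differences scatter, not how accurate the harmonic treatment is.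

This pair: a change of 0.2 kcal/mol in the difference, within the 1.0 kcal/mol that covers eight pairs in ten; in electronic energy as in free energy, the lower reaction energy belongs to the 4-(methoxycarbonyl)phenyl member.

How often such an estimate holds was counted on some computed cases of the class; for further cases it may hold less often.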